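Start with the two molecules as drawn. On the furan ring of `CC[c:5]1[cH:9][cH:7][cH:8]o1`, C5 carries an ethyl group and is bonded to the ring oxygen. C8, the other carbon on that oxygen, carries a hydrogen. C9 and C7 complete the ring, C9 next to C5 and C7 next to C8. In `C/[N:6]=[CH:4]/c1ccoc1`, C4 and N6 are joined by a double bond: N6 carries a methyl group, and C4 carries a hydrogen and a second furan ring.

Which atoms meet? The labelled reaction settles that: `CC[c:5]1o[cH:8][cH:7][cH:9]1.C/[N:6]=[CH:4]/c1ccoc1>>CC[C@:5]12O[C@H:8]([CH:7]=[CH:9]1)[N:6](C)[C@H:4]2c1ccoc1`. C5-C4 and C8-N6 are the new bonds. C4-N6 drops to a single bond, as do C5-C9 and C7-C8, and C9-C7 rises to a double bond. In `CC[C@@:5]12[CH:9]=[CH:7][C@@H:8](O1)[N:6](C)[C@H:4]2c1ccoc1`, the ring oxygen bridges C5 and C8.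

As drawn, from left to right, this step is a hetero-Diels-Alder reaction of a diene with a heterodienophile.

What was located? The transition state is exo, and its reacting atoms form a ring of six atoms. This saddle point and the minima on both sides were optimised at B3LYP-D3(BJ)/def2-SVP. How high is the saddle point on these structures, and what does each further level make of it?

Unless something else is named, an energy here is an electronic energy at B3LYP-D3(BJ)/def2-SVP in the gas phase and a barrier is counted from the separated molecules. For this step the calculation finds a barrier of 25.6 kcal/mol above the separated molecules, in electronic energy at B3LYP-D3(BJ)/def2-SVP in the gas phase. Between the two sides stands a 3.0 kcal/mol reaction energy between the separate, relaxed molecules of the two sides, in electronic energy at B3LYP-D3(BJ)/def2-SVP in the gas phase.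

What happens with the dispersion term left out? The next single points yield a barrier of 37.2 kcal/mol above the separated molecules, in electronic energy at B3LYP/def2-SVP//B3LYP-D3(BJ)/def2-SVP in the gas phase. For the two sides they yield a 14.4 kcal/mol reaction energy between the separate, relaxed molecules of the two sides, in electronic energy at B3LYP/def2-SVP//B3LYP-D3(BJ)/def2-SVP in the gas phase. At B3LYP-D3(BJ)/def2-SVP, in electronic energy, the D3(BJ) dispersion term lowers the barrier, counted from the separated molecules, by 11.6 kcal/mol.

What does another basis set give, with the dispersion term back in place? Here the single points yield a barrier of 30.5 kcal/mol above the separated molecules, in electronic energy at B3LYP-D3(BJ)/def2-TZVP//B3LYP-D3(BJ)/def2-SVP in the gas phase. The two sides now stand apart by a 9.2 kcal/mol reaction energy between the separate, relaxed molecules of the two sides, in electronic energy at B3LYP-D3(BJ)/def2-TZVP//B3LYP-D3(BJ)/def2-SVP in the gas phase. Going from B3LYP-D3(BJ)/def2-SVP to B3LYP-D3(BJ)/def2-TZVP//B3LYP-D3(BJ)/def2-SVP, in electronic energy in the gas phase, raises the barrier, counted from the separated molecules, by 4.9 kcal/mol.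

Two other functionals remain, each with its own basis set. What does the first of them give? Its single points yield a barrier of 27.2 kcal/mol above the separated molecules, in electronic energy at M06-2X/6-311+G(d,p)//B3LYP-D3(BJ)/def2-SVP in the gas phase. For the two sides the same level has a -0.5 kcal/mol reaction energy between the separate, relaxed molecules of the two sides, in electronic energy at M06-2X/6-311+G(d,p)//B3LYP-D3(BJ)/def2-SVP in the gas phase. Going from B3LYP-D3(BJ)/def2-SVP to M06-2X/6-311+G(d,p)//B3LYP-D3(BJ)/def2-SVP, in electronic energy in the gas phase, raises the barrier, counted from the separated molecules, by 1.6 kcal/mol.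

And the last one? Its single points yield a barrier of 29.3 kcal/mol above the separated molecules, in electronic energy at ωB97M-V/def2-TZVP//B3LYP-D3(BJ)/def2-SVP in the gas phase. For the two sides it has a -1.5 kcal/mol reaction energy between the separate, relaxed molecules of the two sides, in electronic energy at ωB97M-V/def2-TZVP//B3LYP-D3(BJ)/def2-SVP in the gas phase. Going from B3LYP-D3(BJ)/def2-SVP to ωB97M-V/def2-TZVP//B3LYP-D3(BJ)/def2-SVP, in electronic energy in the gas phase, raises the barrier, counted from the separated molecules, by 3.7 kcal/mol.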